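`[H]/N=[C:6](\[C:7](=O)O)[C:4](=O)[N:3](N)N`

Which bonds between N3, C4, C6 and C7 have to be made and broken in `[H]/N=[C:6](\[C:7](=O)O)[C:4](=O)[N:3](N)N>>N=[C:6]=[C:4]=O.N[N:3](N)[C:7](=O)O`?

The steps of one class all share one pattern of changing bonds between the same elements; in this step a carbon-nitrogen bond forms, a carbon-carbon bond breaks, a carbon-nitrogen bond breaks and a carbon-carbon single bond becomes a double bond; the members are steps that start from one molecule, taken from two public data sets and computed anew. For the class it counts which bonds change and which of them share an atom, nothing else in the molecule; no member has more than 10 non-hydrogen atoms.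

What does the reactant carry at these atoms? It is one open molecule with no ring, `[H]/N=[C:6](\[C:7](=O)O)[C:4](=O)[N:3](N)N`. C6 is the carbon of an imine: it has a double bond to a nitrogen that bears one hydrogen, and single bonds to C4 and C7. C7 is the carbon of a carboxylic acid group. C4 is a carbonyl carbon with a single bond to N3. N3 bears two amino groups besides C4 and has no hydrogen.

Where do the changes fall? N3-C7 forms, between two atoms that are not bonded in the reactant and are joined to each other through C4 and C6. C7-C6 breaks, and N3-C4 breaks. C4-C6 rises to a double bond.

How are the reacting atoms arranged at the saddle point? N3, C4, C6 and C7 form a ring of four atoms there.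

What is new in the products? The one molecule has become two. In `N=[C:6]=[C:4]=O`, C6 and C4 stand in a chain of cumulated double bonds, with the imine nitrogen at one end and the carbonyl oxygen at the other, and each of these two carbons bears two double bonds. In `N[N:3](N)[C:7](=O)O`, the carboxylic acid carbon C7 is bonded to N3, which now carries that group beside its two amino groups.

Both barriers are electronic energies in the gas phase, counted from the minimum at the reactant end of the path, on geometries from B3LYP-D3(BJ)/def2-SVP. From M06-2X/def2-TZVP to ωB97M-V/def2-TZVP this step's barrier goes from 66.1 kcal/mol to 66.4 kcal/mol: by +0.3 kcal/mol. For that change the class's median is +0.1 kcal/mol over 419 steps computed alike; eight of ten lie between -1.2 kcal/mol and +1.2 kcal/mol; this step lies inside that span. In the median the class hardly moves, by +0.1 kcal/mol: what matters is the allowance; for a next step computed alike expect the barrier at ωB97M-V/def2-TZVP within 1.3 kcal/mol of its barrier at M06-2X/def2-TZVP plus the class's median: of the steps counted, eight of ten or more bear that out. Left as it stands, this step's 66.1 kcal/mol at M06-2X/def2-TZVP lies 0.3 kcal/mol from its barrier at ωB97M-V/def2-TZVP; once the median is added the distance is 0.2 kcal/mol (the sum: 66.2 kcal/mol): within the allowance. This step belongs to the 419 steps counted.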